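Which bonds between the labelled atoms have to be made and broken in the step `COC(=O)[N-:2][N+:4](C)=[CH2:1].CO[C:6](C)=[CH2:8]>>COC(=O)[N:2]1[N:4](C)[CH2:1][C@:6](C)(OC)[CH2:8]1`, and what barrier does the calculation give for it? The step drawn here, read from left to right, is a 1,3-dipolar cycloaddition of an azomethine imine to an alkene. Two bonds form: C1-C6 is one new bond and N2-C8 is the other. No bond breaks as drawn; C1-N4 drops to a single bond, and C6-C8 drops to a single bond. In the azomethine imine `[CH2:1]=[N+:4](C)[N-:2]C(=O)OC`, N2 carries the negative formal charge and a methoxycarbonyl group, while N4 carries the positive formal charge and a methyl group. C1 is a methylene end, joined to N4 by the double bond. The alkene `[CH2:8]=[C:6](C)OC` has a methyl group and a methoxy group on C6, and C8 is its methylene end. The new bond at C1 therefore goes to the alkene carbon with the two substituents, and the ring nitrogen with the methoxycarbonyl group ends up on the methylene carbon C8. The product `COC(=O)[N:2]1[CH2:8][C@@:6](C)(OC)[CH2:1][N:4]1C` is a ring of five atoms, in the order N2, N4, C1, C6, C8, and it carries neither formal charge. C6 is the one stereocentre drawn in it. Every structure stays as optimised in the gas phase; a solvent model changes the energy alone; every barrier is taken from the separated molecules; barriers are told in electronic energy, at B3LYP-D3(BJ)/def2-SVP. This step's barrier is 9.7 kcal/mol in the gas phase and 11.8 kcal/mol in a conductor-like polarizable continuum model of toluene; the shift with the change of medium is +2.1 kcal/mol. Looking at all 222 counted steps of this class, the barrier shifts by a median of +1.6 kcal/mol, in eight of ten steps by +0.8 kcal/mol to +2.6 kcal/mol; this step, itself counted, lies within that span. With a further step of the class in view, the class's rule gives that step's barrier in the conductor-like model of toluene as the one in the gas phase plus 1.6 kcal/mol; the margin on that is 1.0 kcal/mol, the farthest that the span runs from its median; the margin speaks of the shift alone and leaves open whether the continuum model is right; with 1.0 kcal/mol of margin on 1.6 kcal/mol, eight cases of ten share the sign of the shift, while its size runs from +0.8 kcal/mol to +2.6 kcal/mol. Taking this step as the case, 9.7 kcal/mol plus 1.6 kcal/mol is 11.3 kcal/mol; computed in the conductor-like model of toluene, the barrier is 11.8 kcal/mol; the two lie 0.5 kcal/mol apart, inside the margin; with nothing added the gap would be 2.1 kcal/mol.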